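Question: how does the six-membered ring of `C[c:8]1[n:7][cH:2][cH:6][n:3]c1N` close across itself to give the bicyclic `CC12N=CC1N=C2N`, and where along the path does the energy peak?

One bond has to be made, C8-C6. As drawn, no bond is broken outright. With labels the step is `C[c:8]1c(N)[n:3][cH:6][cH:2][n:7]1>>C[C:8]12C(N)=[N:3][CH:6]1[CH:2]=[N:7]2`. In the reactant `C[c:8]1c(N)[n:3][cH:6][cH:2][n:7]1` the ring holds six atoms. C8 carries the methyl group and is bonded to N7 on one side and to the carbon with the amino group on the other. That carbon is bonded to N3, N3 to C6, C6 to C2, and C2 back to N7. C8 and C6 therefore stand opposite each other in the ring.

A bond between them cuts the six-membered ring into two four-membered rings that share the new C8-C6 edge. One of them holds C8, N7, C2 and C6; these are the reacting atoms, and they make up the ring of four atoms at the transition state. The other holds C8, the amino-bearing carbon, N3 and C6. In the product `C[C:8]12C(N)=[N:3][CH:6]1[CH:2]=[N:7]2` C8 and C6 each have four single bonds. C2-N7 is drawn as a double bond there, and so is the bond from N3 to the amino-bearing carbon. The ring bonds C8-N7, C6-N3 and C6-C2 are drawn single in the product.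

Three things are open. How high is the barrier? Where in the stretch of bond change does the transition state lie? How far has C8-C6 come at that place, and how far further along?

Two conventions come before any value. On the bonding side, by bond order is meant the Wiberg bond order in the IAO basis, by charge the IAO charge. On the energy side, what follows is electronic energy at B3LYP-D3(BJ)/def2-SVP in the gas phase wherever nothing else is named, with each barrier counted from the minimum at the reactant end of the path.

Now follow the path from the reactant end, watching the distance between C8 and C6 across the ring and the bond order between them. The calculation finds that at 26% of the stretch of the path in which the bonds change the electronic energy at B3LYP-D3(BJ)/def2-SVP in the gas phase is 100.7 kcal/mol above the minimum at the reactant end of the path, with C8-C6 at 2.05 Å (bond order 0.38).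

Where does the energy peak? According to the calculation, the transition state lies at 34% of the stretch of the path in which the bonds change. As for its character, judged by how far the bond changes have come, the transition state is central. For the top of the path the calculation gives a barrier of 101.1 kcal/mol in electronic energy above the minimum at the reactant end of the path at B3LYP-D3(BJ)/def2-SVP in the gas phase. On the same geometries a second level gives a barrier of 95.6 kcal/mol in electronic energy above the minimum at the reactant end of the path at ωB97M-V/def2-TZVP//B3LYP-D3(BJ)/def2-SVP in the gas phase.

Does the path pause anywhere between the two ends? The calculation finds that the path runs in one stage.

When does the new bond pass the midpoint of its own change? The calculation shows that C8-C6 reaches half of its change at 41% of the stretch of the path in which the bonds change.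

What remains is the product side of the path, where the thing to look at is again the separation of C8 and C6 in the four-membered ring and the energy that goes with it. There the calculation finds that at 71% of the stretch of the path in which the bonds change the electronic energy at B3LYP-D3(BJ)/def2-SVP in the gas phase is 92.2 kcal/mol above the minimum at the reactant end of the path, with C8-C6 at 1.79 Å (bond order 0.78).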